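The question is how the step `Fc1cccc([N:8]=[N+:1]=[N-:6])c1.CS[C:3]#[C:4]C>>CS[c:3]1[n:8](-c2cccc(F)c2)[n:1][n:6][c:4]1C` runs: which bonds change, how far they have come at the transition state, and how high the barrier is. In the drawing, N8 carries a fluorophenyl ring, N1 stands in the middle of the azide chain and N6 stands at its free end. C3 carries a methylthio group and C4 a methyl group. Partner A is `[N-:6]=[N+:1]=[N:8]c1cccc(F)c1`, which bears N1, N6 and N8, and partner B is `C[C:4]#[C:3]SC`, which bears C3 and C4. The step drawn here, read from left to right, is a 1,3-dipolar cycloaddition of an azide to an alkyne. Two bonds form, N8-C3 and N6-C4. The drawn product holds a ring of five atoms. C3-C4 is the triple bond of the alkyne, and N1-N6 is the double bond at the end of the azide chain.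

From these structures the forecaster expected a sluggish step, with both carbons of the triple bond substituted. It reasoned that the alkyne would donate into the azide. The forecaster reasoned that the methylthio group would polarize the triple bond and leave C4 the more electron-rich end. It reasoned that N6 would be the electrophilic end of the azide because the aryl group on N8 would draw density away. The forecaster expected N6-C4 to be further along than N8-C3, and it thought the size of sulfur would hinder close approach at C3. A moderate difference between the two lengths was expected because both partners should be only weakly polarized.

Where do the two forming bonds stand at the transition state? The optimised structure has 2.28 Å for N8-C3 and 2.07 Å for N6-C4 at the transition state. The forecast of 2.32 Å for N8-C3 came out 0.04 Å too long, which counts as a hit. On the other forming bond, the forecast of 2.18 Å for N6-C4 came out 0.11 Å too long, which counts as a hit. The ring then closes with N8-C3 at 1.38 Å at the product end of the path and N6-C4 at 1.36 Å.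

How far has each bond come? By bond order is meant the Wiberg bond order in the IAO basis, by charge the IAO charge, at B3LYP-D3(BJ)/def2-SVP. The bond order of N8-C3 at the transition state, 0.24, is smaller than that of N6-C4, 0.33. N8-C3 stands at 20% of its change in bond order at the transition state, and N6-C4 stands at 25% of its change in bond order. As for the balance of the two new bonds, the blind forecast that N6-C4 would be further along than N8-C3 at the transition state does not hold: at the transition state, N6-C4 and N8-C3 are about equally far along. For the multiple bonds that the partners bring along, the structure has a C3-C4 bond order of 2.38 at the transition state and an N1-N6 bond order of 2.09. On average the two forming bonds stand at 23% of their change in bond order, and this is an early transition state. The path has a single stage.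

How high is the step, and where does it end? What follows is electronic energy at ωB97M-V/def2-TZVP on geometries from B3LYP-D3(BJ)/def2-SVP in the gas phase, with each barrier counted from the complex of the two partners, wherever nothing else is named. The calculation arrives at a barrier of 25.5 kcal/mol above the complex of the two partners, in electronic energy at ωB97M-V/def2-TZVP//B3LYP-D3(BJ)/def2-SVP in the gas phase. The blind forecast of 23.0 kcal/mol for the barrier in electronic energy above the complex of the two partners at ωB97M-V/def2-TZVP//B3LYP-D3(BJ)/def2-SVP in the gas phase came out 2.5 kcal/mol too low. The step ends with a -63.8 kcal/mol reaction energy between the minima at the two ends of the path, in electronic energy at ωB97M-V/def2-TZVP//B3LYP-D3(BJ)/def2-SVP in the gas phase.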